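What sits on the reacting atoms as drawn? In `C[C:9](Cl)=[C:4]=O` a methyl group and a chlorine atom sit on C9, and C4, double-bonded to C9, bears an oxygen. In `CC[C:1](C)=[C:7]=O` an ethyl group and a methyl group sit on C1, and C7, double-bonded to C1, bears an oxygen. Neither molecule has a hydrogen on any of these four carbons. The reaction as drawn is `C[C:9](Cl)=[C:4]=O.CC[C:1](C)=[C:7]=O>>CC[C@:1]1(C)[C:4](=O)[C@@:9](C)(Cl)[C:7]1=O`. As drawn, from left to right, this step is a [2+2] cycloaddition of two ketenes to a cyclobutane-1,3-dione.

How do the four carbons pair up? C9 and C7 are joined in the product, and so are C4 and C1. Each substituted carbon of one ketene meets the oxygen-bearing carbon of the other. The two substituted carbons stay apart, as do the two oxygen-bearing carbons.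

Which bonds change? C9-C7 forms and C4-C1 forms: two new carbon-carbon bonds, each between the two molecules. C9-C4 drops to a single bond, and C1-C7 drops to a single bond; each of these two lies within one of the starting molecules. Carbon-oxygen double bonds are drawn at C4 and at C7 on both sides of the arrow.

What is new in the product, `CC[C@:1]1(C)[C:4](=O)[C@@:9](C)(Cl)[C:7]1=O`? It has a four-membered ring, with C1, C4, C9 and C7 in that order around it. C4 and C7 are its two carbonyl carbons, separated by C1 on one side and C9 on the other. C1 now bears the ethyl group, the methyl group and two ring bonds; C9 bears the chlorine atom, the methyl group and two ring bonds. The drawing fixes the configuration at C1 and at C9.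

Electronic energies in the gas phase, barriers from the separated molecules; both levels on geometries from B3LYP-D3(BJ)/def2-SVP. From B3LYP-D3(BJ)/def2-SVP to B3LYP-D3(BJ)/def2-TZVP this step's barrier goes from 15.5 kcal/mol to 19.8 kcal/mol: by +4.3 kcal/mol. The class's own record, 99 steps computed alike: a median move of +3.0 kcal/mol, eight of ten from +1.7 kcal/mol to +4.0 kcal/mol: this step lies over the upper end of that span. A next step of this class computed alike: its barrier at B3LYP-D3(BJ)/def2-SVP plus the class's median, give or take 1.3 kcal/mol, is what to expect at B3LYP-D3(BJ)/def2-TZVP: it held in eight of ten or more of these steps. This step's own sum, 18.5 kcal/mol, misses its barrier at B3LYP-D3(BJ)/def2-TZVP by 1.3 kcal/mol: within the allowance; that allowance is the span's longer side: a step can lie beyond the nearer end of the span and within the allowance; taken as it is, the barrier at B3LYP-D3(BJ)/def2-SVP misses that at B3LYP-D3(BJ)/def2-TZVP by 4.3 kcal/mol; this step is one of the 99 steps counted.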